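`CC[N:5]=[N+:9]=[N-:2].COC(=O)CC[C:6]#[CH:1]`

The question is this: when the azide `CC[N:5]=[N+:9]=[N-:2]` adds across the triple bond of seven alkynes that differ in one group, which quantity changes from member to member along with the barrier?

The azide carries an ethyl group on N5, and its chain of three nitrogens runs on through N9 to N2. As drawn, N9 bears the positive formal charge and N2 the negative one. Each alkyne ends in C1, which bears a hydrogen, and its other triple-bonded carbon, C6, bears a methylene group. The group that varies sits on that methylene, so it is bonded to none of the reacting atoms. For the (methoxycarbonyl)methyl member the reaction is drawn as `CC[N:5]=[N+:9]=[N-:2].COC(=O)CC[C:6]#[CH:1]>>CC[n:5]1[n:9][n:2][c:6](CCC(=O)OC)[cH:1]1`. Two bonds form, N5-C1 and N2-C6. The drawn product `CC[n:5]1[cH:1][c:6](CCC(=O)OC)[n:2][n:9]1` holds a new ring of five atoms, and every atom of both reactants stands in it or on it. All seven members close the same kind of ring in their drawn products: the ethyl group stays on N5, C1 keeps its hydrogen, and C6 keeps its methylene.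

What differs lies beyond that methylene, and the partners fall into three groups as drawn. Three partners hold a carbonyl group. In the ethoxycarbonyl member, `C#CCC(=O)OCC`, the carbonyl carbon is bonded to the methylene directly. In the (methoxycarbonyl)methyl member, `C#CCCC(=O)OC`, a second methylene stands between them. In the methoxycarbonyloxy member, `C#CCOC(=O)OC`, an oxygen stands between them, and three oxygens surround the carbonyl carbon. Three partners hold an unsaturated ring: the 3-furyl member `C#CCc1ccoc1` with one ring oxygen, the oxazol-2-yl member `C#CCc1ncco1` with one ring oxygen and one ring nitrogen, and the 2-pyridyl member `C#CCc1ccccn1` with one ring nitrogen. In the oxazol-2-yl member the methylene is joined to the ring carbon between oxygen and nitrogen, and in the 2-pyridyl member to a ring carbon next to nitrogen. The remaining partner, the 1,3-dioxolan-2-yl member `C#CCC1OCCO1`, holds a saturated ring with two oxygens, joined through the carbon between them.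

Three things stand open. How high is each barrier? How do the two new bonds stand at the transition state? And does the reaction energy change along with the barrier?

The barriers come first. The setting, unless another is named: electronic energy, ωB97M-V/def2-TZVP//B3LYP-D3(BJ)/def2-SVP, the gas phase, with a barrier measured from the separated molecules. Take one carbonyl partner and one ring partner side by side: the barrier in electronic energy above the separated molecules at ωB97M-V/def2-TZVP//B3LYP-D3(BJ)/def2-SVP in the gas phase for the (methoxycarbonyl)methyl member, 19.4 kcal/mol, and that for the 3-furyl member, 19.4 kcal/mol, are about the same. The saturated ring goes next to the carbonyl group bonded directly to the methylene, and here the barrier in electronic energy above the separated molecules at ωB97M-V/def2-TZVP//B3LYP-D3(BJ)/def2-SVP in the gas phase for the 1,3-dioxolan-2-yl member, 20.0 kcal/mol, and that for the ethoxycarbonyl member, 19.2 kcal/mol, are about the same. The two rings with a nitrogen beside the point of attachment make the next pair: the barrier in electronic energy above the separated molecules at ωB97M-V/def2-TZVP//B3LYP-D3(BJ)/def2-SVP in the gas phase for the 2-pyridyl member, 20.1 kcal/mol, is higher than that for the oxazol-2-yl member, 18.9 kcal/mol. One partner remains, the one with an oxygen between methylene and carbonyl group, and the lowest barrier in electronic energy above the separated molecules at ωB97M-V/def2-TZVP//B3LYP-D3(BJ)/def2-SVP in the gas phase in the series is 17.0 kcal/mol, for the methoxycarbonyloxy member. Across all the members the calculation has a range of 3.1 kcal/mol between the lowest and the highest value of the barrier in electronic energy above the separated molecules at ωB97M-V/def2-TZVP//B3LYP-D3(BJ)/def2-SVP in the gas phase in the series.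

Next comes the geometry of the saddle point. The bond orders are of Wiberg's kind, in the IAO basis, at B3LYP-D3(BJ)/def2-SVP. How long are N5-C1 and N2-C6 at the transition state? Among the carbonyl partners the optimised structures show 2.14 Å for N5-C1 and 2.24 Å for N2-C6 at the transition state of the (methoxycarbonyl)methyl member, 2.17 Å for N5-C1 and 2.22 Å for N2-C6 at the transition state of the ethoxycarbonyl member and 2.14 Å for N5-C1 and 2.25 Å for N2-C6 at the transition state of the methoxycarbonyloxy member. The unsaturated rings have 2.19 Å for N5-C1 and 2.21 Å for N2-C6 at the transition state of the 3-furyl member, 2.18 Å for N5-C1 and 2.21 Å for N2-C6 at the transition state of the oxazol-2-yl member and 2.16 Å for N5-C1 and 2.21 Å for N2-C6 at the transition state of the 2-pyridyl member. The saturated ring has 2.18 Å for N5-C1 and 2.21 Å for N2-C6 at the transition state of the 1,3-dioxolan-2-yl member.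

How far along the path does that point lie? The transition state is early in all seven members, and on average the two forming bonds stand at 22% of their change in bond order at the transition state of the methoxycarbonyloxy member. For that same partner, at the transition state of the methoxycarbonyloxy member, N5-C1 and N2-C6 are about equally far along.

How evenly do the two new bonds develop in each member? The carbonyl partners come out with a synchronicity of 0.92 at the transition state of the methoxycarbonyloxy member, a synchronicity of 0.93 at the transition state of the (methoxycarbonyl)methyl member and a synchronicity of 0.95 at the transition state of the ethoxycarbonyl member. For the unsaturated rings the values are a synchronicity of 0.97 at the transition state of the 3-furyl member, a synchronicity of 0.96 at the transition state of the oxazol-2-yl member and a synchronicity of 0.96 at the transition state of the 2-pyridyl member. The saturated ring comes with a synchronicity of 0.97 at the transition state of the 1,3-dioxolan-2-yl member.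

Now the reaction energies, group by group in the same way. Among the carbonyl partners the calculation has a reaction energy for the (methoxycarbonyl)methyl member of -76.9 kcal/mol in electronic energy between the separate, relaxed molecules of the two sides at ωB97M-V/def2-TZVP//B3LYP-D3(BJ)/def2-SVP in the gas phase. Beside it stands a reaction energy for the ethoxycarbonyl member of -78.3 kcal/mol in electronic energy between the separate, relaxed molecules of the two sides at ωB97M-V/def2-TZVP//B3LYP-D3(BJ)/def2-SVP in the gas phase. The third carbonyl partner comes with a reaction energy for the methoxycarbonyloxy member of -79.7 kcal/mol in electronic energy between the separate, relaxed molecules of the two sides at ωB97M-V/def2-TZVP//B3LYP-D3(BJ)/def2-SVP in the gas phase. The unsaturated rings begin with a reaction energy for the 3-furyl member of -76.8 kcal/mol in electronic energy between the separate, relaxed molecules of the two sides at ωB97M-V/def2-TZVP//B3LYP-D3(BJ)/def2-SVP in the gas phase. Then comes a reaction energy for the oxazol-2-yl member of -78.1 kcal/mol in electronic energy between the separate, relaxed molecules of the two sides at ωB97M-V/def2-TZVP//B3LYP-D3(BJ)/def2-SVP in the gas phase. The third unsaturated ring has a reaction energy for the 2-pyridyl member of -75.8 kcal/mol in electronic energy between the separate, relaxed molecules of the two sides at ωB97M-V/def2-TZVP//B3LYP-D3(BJ)/def2-SVP in the gas phase. The saturated ring has a reaction energy for the 1,3-dioxolan-2-yl member of -76.7 kcal/mol in electronic energy between the separate, relaxed molecules of the two sides at ωB97M-V/def2-TZVP//B3LYP-D3(BJ)/def2-SVP in the gas phase.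

Does the reaction energy go along with the barrier across the seven members?

Among the seven members, in every pair that differs in both, the lower barrier in electronic energy above the separated molecules at ωB97M-V/def2-TZVP//B3LYP-D3(BJ)/def2-SVP in the gas phase goes with the lower reaction energy between the separate, relaxed molecules of the two sides.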